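The forecaster could see the drawn structures, the bonds that change, the level, the medium and the question. It could see no number of the calculation. The step before it was `C[C:8]1=[C:7](c2ccccn2)[CH2:6]C[CH2:1]1>>C[C:8]1=[CH:1]C[CH:6]=[C:7]1c1ccccn1.[H][H]`.

What does the drawing say? The reactant is a five-membered carbon ring with one double bond. That double bond joins C7 and C8. C8 carries a methyl group and C7 carries a pyridyl group. C6 is the ring neighbour of C7, C1 is the ring neighbour of C8, and a methylene group links C6 to C1. H6 is bonded to C6 and H1 is bonded to C1. H6-C6 breaks, C1-H1 breaks and H6-H1 forms. C7-C8 drops to a single bond, while C6-C7 and C8-C1 each rise to a double bond. The product ring is a diene with the pyridyl group still on C7 and the methyl group still on C8, and the other product is dihydrogen. As drawn, from left to right, this step is a loss of dihydrogen from a five-membered ring (a 1,4-elimination across the ring).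

What should the step cost? The forecaster pictured H1 and H6 leaving in one event and joining each other. It reasoned that two carbon-hydrogen bonds and one double bond would be reshuffled in a single passage. The forecaster expected no great reward from the product, since a conjugated diene would be all that forms. The forecaster thought the step would be uphill in enthalpy and would rely on the release of a small gas molecule. It assumed that the five-membered ring would force the two hydrogens together from a pinched geometry. The forecaster concluded that these things should push the barrier up.

How far should each carbon-hydrogen bond stretch? The forecaster expected both bonds to be stretched at the transition state with the two hydrogens partly detached. It thought the pyridyl group on C7 would help the change at C6 slightly more than the methyl group on C8 would help at C1. The forecaster concluded that H6-C6 should end up marginally more stretched than C1-H1 at the transition state.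

Where on the path should that transition state stand? The forecaster reasoned that the bonds would be partly broken there. It judged that an endothermic step assisted by the release of gas would put the transition state in the middle of the path.

Now the calculation. How high is the climb? Here the level is ωB97M-V/def2-TZVP//B3LYP-D3(BJ)/def2-SVP in the gas phase, energies are told in free energy (low modes after Grimme, 1 M) and a barrier is measured from the minimum at the reactant end of the path, save where something else is named. For the whole step the calculation gives a 22.5 kcal/mol reaction energy in free energy (low modes after Grimme, 1 M) between the minima at the two ends of the path at ωB97M-V/def2-TZVP//B3LYP-D3(BJ)/def2-SVP in the gas phase. On the computed surface, with the saddle point and the minima on both sides kept as optimised at B3LYP-D3(BJ)/def2-SVP, the barrier in free energy (low modes after Grimme, 1 M) above the minimum at the reactant end of the path in the gas phase comes to 56.7 kcal/mol at B3LYP-D3(BJ)/def2-SVP, 59.4 kcal/mol at B3LYP-D3(BJ)/6-31G(d), 56.8 kcal/mol at PBE0-D3(BJ)/def2-TZVP, 62.3 kcal/mol at ωB97X-D/def2-SVP and 59.9 kcal/mol at ωB97M-V/def2-TZVP. The blind forecast of 60.0 kcal/mol for the barrier in free energy (low modes after Grimme, 1 M) above the minimum at the reactant end of the path at ωB97M-V/def2-TZVP//B3LYP-D3(BJ)/def2-SVP in the gas phase lies 0.1 kcal/mol over the calculated value and counts as a hit.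

What do the two carbon-hydrogen bonds look like at the top? The transition state has a single imaginary frequency of 1380i cm-1. For the bond between C6 and H6 the computed path runs from H6-C6 at 1.11 Å at the reactant end of the path to H6-C6 at 1.57 Å at the transition state. The forecast of 1.58 Å for H6-C6 is 0.01 Å longer than the calculated value and counts as a hit. For the bond between C1 and H1 the computed path runs from C1-H1 at 1.11 Å at the reactant end of the path to C1-H1 at 1.59 Å at the transition state. The forecast of 1.52 Å for C1-H1 is 0.07 Å shorter than the calculated value and counts as a hit. H6-C6 at the transition state, 1.57 Å, and C1-H1, 1.59 Å, are about the same. Between the two hydrogens the path runs from H6-H1 at 0.99 Å at the transition state to H6-H1 at 0.76 Å at the product end of the path.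

How do the bonds move along the path? The charges are IAO charges and the bond orders are of Wiberg's kind, in the IAO basis, at B3LYP-D3(BJ)/def2-SVP. Along the path the bonds change in one stage, and along the path C1-H1 and H6-C6 change together.

What of the charges on the atoms involved? The two hydrogens start with H6 with a charge of 0.12 e at the reactant end of the path and H1 with a charge of 0.12 e. The same two atoms then show H6 with a charge of 0.00 e at the transition state and H1 with a charge of 0.01 e. The carbons they leave start with C6 with a charge of -0.24 e at the reactant end of the path and C1 with a charge of -0.24 e. These two atoms then show C6 with a charge of -0.16 e at the transition state and C1 with a charge of -0.17 e.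

And the ring carbons? The computed structure shows C6-C7 with a bond order of 1.34, C8-C1 with a bond order of 1.38 and C7-C8 with a bond order of 1.38.

How far has the step come? The three bonds to hydrogen show H6-H1 with a bond order of 0.49, H6-C6 with a bond order of 0.40 and C1-H1 with a bond order of 0.38. H6-H1 has made 49% of its change in bond order. H6-C6 has made 57% of its change in bond order, and C1-H1 has made 59% of its change in bond order. At the transition state, C1-H1 and H6-C6 are about equally far along. The three forming and breaking bonds have made 55% of their change in bond order on average at the transition state. The blind forecast that the transition state would be central holds: this is a central transition state.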